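`CS[C:5](=[S:4])[O:2][c:7]1ccccc1>>CS[C:5]([S:4][c:7]1ccccc1)=[O:2]`

`CS[C:5](=[S:4])[O:2][c:7]1ccc(C(C)=O)cc1>>CS[C:5]([S:4][c:7]1ccc(C(C)=O)cc1)=[O:2]`

Each of the two reactions drawn here, read from left to right, is a 1,3 shift of an aryl group from oxygen to sulfur in O-aryl thiono compounds.

Single change between the two structures: the hydrogen member has a hydrogen on the ring carbon opposite C7, and the acetyl member has an acetyl group on that carbon. That group is a carbonyl carbon bearing a methyl, joined to the ring through its carbonyl carbon. Its position is neither a reacting atom nor a neighbour of one; the group sits further off, across the ring from C7. The rest is common to both members. C5 is the thiocarbonyl carbon, carrying a doubly bonded S4, a sulfur with a methyl on it, and O2. O2 links C5 to C7 of the benzene ring. In both reactions the new bond C7-S4 forms and C7-O2 breaks. In the same step, O2-C5 rises to a double bond and C5-S4 drops to a single bond. The methyl-bearing sulfur keeps its place on C5. Each product is a carbonyl compound: C5 is doubly bonded to O2 and singly bonded to both sulfurs, and S4 carries the aryl ring, with its para hydrogen in the hydrogen member and its para acetyl group in the acetyl member.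

The geometries come from B3LYP-D3(BJ)/def2-SVP for both levels; which barrier is the lower is said only for gaps over 1.0 kcal/mol; all barriers here are electronic energies in the gas phase; a barrier means, for both members, the height above the reactant at its lowest located minimum.

At B3LYP-D3(BJ)/def2-SVP the barrier is 40.4 kcal/mol for the hydrogen member and 38.5 kcal/mol for the acetyl member: the acetyl member has the lower barrier, by 1.9 kcal/mol.

For the hydrogen member the barrier at B3LYP-D3(BJ)/def2-TZVP is 38.1 kcal/mol, for the acetyl member it is 36.1 kcal/mol; the gap is 2.0 kcal/mol, and the lower barrier is the acetyl member's.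

From B3LYP-D3(BJ)/def2-SVP to B3LYP-D3(BJ)/def2-TZVP the hydrogen member's barrier moves by -2.3 kcal/mol and the acetyl member's by -2.4 kcal/mol; the gap, the acetyl member's barrier less the hydrogen member's, goes from -1.9 kcal/mol to -2.0 kcal/mol: a move of 0.1 kcal/mol.

With 160 pairs of 145 reactions of this class counted, barriers move by 2.2 kcal/mol in the median, gaps by 0.1 kcal/mol, each taken without its sign; in eight of ten pairs the gap moves by 0.3 kcal/mol at most; of the 41 pairs with a called gap at B3LYP-D3(BJ)/def2-SVP the order is the same at B3LYP-D3(BJ)/def2-TZVP for 37, the other way round for none and too close to call for 4; this pair is one of those counted.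

Turning to a further pair of the class, the gap at B3LYP-D3(BJ)/def2-TZVP is usually found within 0.3 kcal/mol of the gap at B3LYP-D3(BJ)/def2-SVP; the barriers themselves move at least twice as far: 2.2 kcal/mol in the median against 0.1 kcal/mol; the 0.3 kcal/mol comes from the spread of the gaps' moves and says nothing of the error of either level.

This pair's own move of the gap, 0.1 kcal/mol, lies within the 0.3 kcal/mol that covers eight cases of ten; and the order stands: the lower barrier is the acetyl member's at B3LYP-D3(BJ)/def2-SVP and at B3LYP-D3(BJ)/def2-TZVP.

How often such an estimate holds was counted on some computed cases of the class; for further cases it may hold less often.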